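Look at the groups around the reacting atoms in `C1N(CCC[C@H]1Nc1sc(SCc2oc(cn2)C(C)(C)C)cn1)C(=O)c1cc(c(N(C(C=C)=O)C[CH:4]=[CH2:2])[c:7]c1)C(F)(F)F>>[CH2:2]1[CH:4]CN(C(C=C)=O)c2[c:7]1cc(C(N1CCC[C@@H](Nc3ncc(s3)SCc3ncc(o3)C(C)(C)C)C1)=O)cc2C(F)(F)F`. C7 is the open carbon of the aryl radical, and it sits next to the ring carbon that bears the nitrogen. That nitrogen carries an acryloyl group and an allyl group. C4 and C2 make up the double bond of the allyl group: C2 is its methylene end, and C4 is joined to the methylene carbon on nitrogen. The other ring neighbour of the nitrogen-bearing carbon holds the trifluoromethyl group.

The step is an attack of an aryl radical on an allyl group that makes a six-membered ring.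

C2-C7 forms as the new bond, and C2-C4 becomes single. The product is drawn with its open valence on C4. How close are C2 and C7 in the transition structure? How much has C2-C4 stretched there? How high is the barrier, and what is the energy balance between the two sides?

The computed saddle point has C2-C7 at 2.32 Å at the transition state, with a C2-C4 distance of 1.35 Å at the transition state. For the allyl double bond, compare C2-C4 measuring 1.32 Å in the path's first minimum. The closed ring has C2-C7 of length 1.51 Å at the product end, with C2-C4 measuring 1.50 Å at the path's end.

Now the energies: the measure is gas-phase electronic energy, from the starting minimum. OrbMol v2 (a neural network potential) gave both geometries and energies. The computation returns a 4.3 kcal/mol barrier for this step. The balance of the step is a reaction energy of -38.0 kcal/mol from start to end of the path. The barrier belongs to one initial conformer. The potential mimics ωB97M-V in def2-TZVPD.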